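Groups at the reacting atoms, as drawn. The alkyne `CC(C)(C)C[C:2]#[CH:7]` has a triple bond between C2 and C7: C7 carries one hydrogen, and C2 carries a methylene group that bears a tert-butyl group. The nitrile ylide `[CH:5]#[N+:3][CH2-:8]` is a chain of three heavy atoms: C5, with one hydrogen, is triply bonded to N3, which holds a formal positive charge, and N3 is singly bonded to C8, a methylene end with a formal negative charge. The whole step as drawn: `[CH:5]#[N+:3][CH2-:8].CC(C)(C)C[C:2]#[CH:7]>>CC(C)(C)C[C:2]1=[CH:7][CH2:8][N:3]=[CH:5]1`. The step drawn here, read from left to right, is a 1,3-dipolar cycloaddition of a nitrile ylide to an alkyne.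

The product `CC(C)(C)C[C:2]1=[CH:7][CH2:8][N:3]=[CH:5]1` is a single neutral molecule with a five-membered ring of four carbons and one nitrogen. Two bonds form. C5-C2 joins the hydrogen-bearing carbon of the ylide to the substituted alkyne carbon. C8-C7 joins the methylene end of the ylide to the terminal alkyne carbon. No drawn connection between atoms is gone on the product side. C2-C7 drops to a double bond, and the carbon-nitrogen triple bond of the ylide appears as a carbon-nitrogen double bond in the ring. N3 and C8 carry no formal charge in the product. The side chain on C2 stands on a ring carbon directly bonded to C5.

The two levels differ in how the energy is computed, not in the structures: the geometries are those of B3LYP-D3(BJ)/def2-SVP; each reaction energy is taken between the separate, relaxed molecules of the two sides; electronic energies in the gas phase are used throughout. From M06-2X/def2-TZVP to ωB97M-V/def2-TZVP this step's reaction energy goes from -89.3 kcal/mol to -93.8 kcal/mol, a shift of -4.5 kcal/mol. Within the class, over 296 counted steps, the shift has its median at -4.8 kcal/mol; -5.7 kcal/mol to -4.2 kcal/mol holds eight of ten; among those counted, this step lies inside that span. Given a further step of the class, the reaction energy at ωB97M-V/def2-TZVP is estimated as the one at M06-2X/def2-TZVP less 4.8 kcal/mol, with a margin of 0.9 kcal/mol, that span's farthest reach from its median; the margin is on the shift between the two levels alone, not on how accurate either level is. Worked on this step, -89.3 kcal/mol less 4.8 kcal/mol makes -94.1 kcal/mol, against -93.8 kcal/mol at ωB97M-V/def2-TZVP, a gap of 0.3 kcal/mol, inside the margin.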